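I look at `C[CH:4](C)[C@H:5](N)[C@H:6](O)[CH:9]=O>>N/[CH:5]=[CH:6]\O.C[CH:4](C)[CH:9]=O`.

At first sight the forecaster pictured one concerted motion. It reasoned that the chain would be cut as the isopropyl carbon C4 crossed to the aldehyde carbon C9.

I check the drawing myself. C4 is the central carbon of the isopropyl group and is bonded to C5. C5 carries the amino group. C6 carries the hydroxyl group. C9 is the aldehyde carbon and is bonded to C6. C5-C4 breaks. C6-C9 breaks. C4-C9 forms. C6-C5 rises to a double bond. Two bonds break and one forms. I commit to that reading and go back to the forecaster.

The forecaster pictured a small cyclic array of C4, C5, C6 and C9 at the transition state. It reasoned that a four-centre migration of a saturated alkyl group would lack a comfortable orbital topology. The forecaster argued that this lack should cost energy. It reasoned that the amino group and the hydroxyl group would push electron density into the developing double bond. The forecaster expected this to soften the cost only partly. It thought the electrophilic C9 would accept C4 willingly once C6-C9 began to loosen. It reasoned that a secondary carbon would carry partial positive or radical character better than a methyl. The forecaster judged that a saturated carbon crossing between two centres would still keep the barrier up. The forecaster concluded with a single figure for the barrier.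

Then the geometry. The forecaster expected both breaking bonds to be stretched at the transition state and neither to be gone. It reasoned that C6-C9 would be the less extended of the two. The forecaster reasoned that bond making and bond breaking would be roughly balanced. It expected a reaction that was not strongly exothermic. It concluded that the transition state should lie near the middle of the path.

Now the calculation. I start with the energy. Energies are given in electronic energy at B3LYP-D3(BJ)/def2-SVP in the gas phase, unless something else is named, and a barrier is counted from the minimum at the reactant end of the path. Across the whole step I note an 8.5 kcal/mol reaction energy in electronic energy between the minima at the two ends of the path at B3LYP-D3(BJ)/def2-SVP in the gas phase. Next is the climb. One single-point calculation gives a 70.0 kcal/mol barrier in electronic energy above the minimum at the reactant end of the path at M06-2X/def2-TZVP//B3LYP-D3(BJ)/def2-SVP in the gas phase. Another gives a 71.0 kcal/mol barrier in electronic energy above the minimum at the reactant end of the path at ωB97M-V/def2-TZVP//B3LYP-D3(BJ)/def2-SVP in the gas phase. The reference figure is a 65.3 kcal/mol barrier in electronic energy above the minimum at the reactant end of the path at B3LYP-D3(BJ)/def2-SVP in the gas phase. The blind forecast of 63.0 kcal/mol for the barrier in electronic energy above the minimum at the reactant end of the path at B3LYP-D3(BJ)/def2-SVP in the gas phase lies 2.3 kcal/mol under the calculated value.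

I move on to the bonds that break. The optimised reactant has C6-C9 at 1.52 Å at the reactant end of the path. The saddle point has C6-C9 at 1.57 Å at the transition state. The forecast of 1.95 Å for C6-C9 is 0.38 Å longer than the calculated value.

Now the bond to the isopropyl carbon. The reactant structure shows C5-C4 at 1.56 Å at the reactant end of the path. The saddle point shows C5-C4 at 2.55 Å at the transition state. The forecast of 2.15 Å for C5-C4 is 0.40 Å shorter than the calculated value.

The forming bond comes next. The saddle point holds C4-C9 at 2.03 Å. The finished product side holds C4-C9 at 1.51 Å at the product end of the path.

Lengths are done, and I turn to bond orders. Bond orders are Wiberg bond orders in the IAO basis and charges are IAO charges. The transition state carries C4-C9 with a bond order of 0.50 at the transition state, C6-C9 with a bond order of 0.85 and C5-C4 with a bond order of 0.19. Beside them stands C6-C5 with a bond order of 1.04. How far has each bond come? C4-C9 has covered 50% of the way to its product bond order. C6-C9 has covered 12% of the way to its product bond order. C5-C4 has covered 80% of the way to its product bond order. I also note a synchronicity of 0.62 at the transition state.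

Where on the path does the saddle point stand? On average the three forming and breaking bonds stand at 47% of their change in bond order at the transition state. The blind forecast that the transition state would be central holds: the transition state is central.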